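Note to self: start at the reacting atoms of the reactant, `CC(=O)OCC/[C:4]([CH2:7]COC(C)=O)=[O+:8]/[O-:9]`. C4 is double-bonded to O8, and O8 is bonded to the terminal oxygen O9. O8 carries the formal plus charge and O9 the formal minus charge. That three-atom unit is the carbonyl oxide. Beside O8, C4 holds two carbon arms, and by connectivity they are the same group: two methylene carbons in a row, ending at the single-bonded oxygen of an acetate ester. C7 is the methylene next to C4 in one of these arms. It bears H7, a second hydrogen and a further methylene that carries the acetate. The product, also one molecule and built from the same atoms, is `CC(=O)OCC/[C:4](=[CH:7]\COC(C)=O)[O:8][OH:9]`. The step drawn here, read from left to right, is a 1,4-shift of a hydrogen from the syn alkyl group of a carbonyl oxide to its end oxygen.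

Here the hydrogen in question is H7, which passes from C7 to O9. The H7-C7 bond breaks, and the H7-O9 bond is new on the product side. C7-C4 rises to a double bond, and C4-O8 drops to a single bond. The product has no formal charges as drawn. O8 is now a plain oxygen between C4 and O9, and O9 with H7 closes a hydroperoxy group, attached to the alkene carbon C4. C7, the other alkene carbon, bears one hydrogen and the methylene with its acetate. The two arms are now different groups: on one side of C4 stands a saturated two-carbon chain, on the other the alkene arm.

Each reaction energy is taken between the reactant and the product, each at its lowest located minimum; the two levels differ in how the energy is computed, not in the structures: the geometries are those of B3LYP-D3(BJ)/def2-SVP; the energies are electronic, in the gas phase. This step's reaction energy reads -22.3 kcal/mol at M06-2X/def2-TZVP and -20.4 kcal/mol at ωB97M-V/def2-TZVP: the reaction energy shifts by +1.9 kcal/mol. Among the 62 steps counted for this class, the median shift is +1.7 kcal/mol and eight of ten fall between +1.3 kcal/mol and +2.2 kcal/mol; among those counted, this step lies inside that span. With a further step of this class in hand, the estimate of the reaction energy at ωB97M-V/def2-TZVP is the value at M06-2X/def2-TZVP plus 1.7 kcal/mol, usually to within 0.5 kcal/mol, as far as that span reaches from the median; what the margin covers is the shift's spread among the counted steps, not the error of either level. For this step the rule yields -22.3 kcal/mol plus 1.7 kcal/mol, that is -20.6 kcal/mol; the value computed at ωB97M-V/def2-TZVP is -20.4 kcal/mol, a gap of 0.2 kcal/mol, inside the margin.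

How often such an estimate holds was counted on some computed cases of the class; for further cases it may hold less often.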